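Start with what sits on the reacting atoms in `Cl[C:4]#[N+:9][O-:3].CO[C:8]1=[CH:5]CCC1=O>>CO[C@@:8]12C(=O)CC[C@@H:5]1[C:4](Cl)=[N:9][O:3]2`: a chlorine on C4, a methoxy group on C8, one hydrogen on C5. As drawn, from left to right, this step is a 1,3-dipolar cycloaddition of a nitrile oxide to an alkene.

The nitrile oxide `[O-:3][N+:9]#[C:4]Cl` is a chain of C4, N9 and O3 with the chlorine on its carbon end: C4 is triply bonded to N9, N9 carries the formal positive charge and O3 the formal negative one. The alkene `CO[C:8]1=[CH:5]CCC1=O` is a cyclopentenone, a five-membered carbon ring with a ketone in it. C8 and C5 are the two ends of the ring double bond. C8 carries the methoxy group and is bonded directly to the carbonyl carbon; C5 carries its hydrogen and a ring methylene, and a second ring methylene links that one to the carbonyl carbon.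

Two bonds form: C4-C5 joins the carbon end of the nitrile oxide to the alkene carbon with the hydrogen, and O3-C8 joins its oxygen end to the alkene carbon with the methoxy group. At the saddle point the reacting atoms C4, N9, O3, C8 and C5 form a ring of five atoms. C5-C8 drops to a single bond. C4-N9, a triple bond as drawn, is a double bond in the product.

What is new in `CO[C@:8]12[O:3][N:9]=[C:4](Cl)[C@H:5]1CCC2=O` is a five-membered ring of O3, N9, C4, C5 and C8, fused to the cyclopentanone along C5-C8. C4 now bears the chlorine, its double bond to N9 and its new bond to C5. C8 bears the methoxy group, O3, C5 and the carbonyl carbon, and C5 keeps its hydrogen; both are drawn as stereocentres. The formal charges on N9 and O3 are gone.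

Barriers from the complex of the two partners, in electronic energy, in the gas phase, on geometries optimised at B3LYP-D3(BJ)/def2-SVP. Counted from the separated molecules this step's barrier at B3LYP-D3(BJ)/def2-SVP is 0.1 kcal/mol: the two first bind to a complex 6.0 kcal/mol below them, and it is from that complex that the climb to the saddle point starts; so the barriers here count from it. Keep basis-set superposition in mind: with a double-zeta basis, partners that sit close use each other's basis functions, so the complex and the saddle point both come out a few kcal/mol too low relative to the separated molecules. This step's barrier reads 6.1 kcal/mol at B3LYP-D3(BJ)/def2-SVP and 6.9 kcal/mol at B3LYP-D3(BJ)/def2-TZVP, a move by +0.8 kcal/mol. Among the 1,474 steps of its class computed alike the median move is +0.7 kcal/mol; between +0.1 kcal/mol and +1.2 kcal/mol lie eight of ten: this step lies inside that span. The barrier at B3LYP-D3(BJ)/def2-SVP with the class's median added came within 0.6 kcal/mol of the barrier at B3LYP-D3(BJ)/def2-TZVP in eight of ten or more of these steps: allow for as much on a next step of the class. For this step too the sum came within the allowance: 6.8 kcal/mol, 0.1 kcal/mol from its barrier at B3LYP-D3(BJ)/def2-TZVP; with nothing added the two barriers lie 0.8 kcal/mol apart; this step is one of the 1,474 steps counted.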